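`c1coc([C:4]2([C:9](=[O:2])[N-:5][Br:7])CC2)c1`

Student: Has bromide already gone when C4 moves onto nitrogen, or do all these changes belong to one event?

Tutor: Start from the drawing: `c1coc([C:4]2([C:9](=[O:2])[N-:5][Br:7])CC2)c1>>c1coc([C:4]2([N:5]=[C:9]=[O:2])CC2)c1.[Br-:7]`.

As drawn, from left to right, this step is a Hofmann rearrangement of an N-haloamide anion to an isocyanate and a halide ion.

Now read the left side. It holds a three-membered carbon ring and a furan ring. C4 belongs to the first and carries the second. C4 also holds C9, which bears O2 and the negatively charged N5, and N5 holds Br7. On the right, C4 is bonded to N5, and C9 sits between N5 and O2 with a double bond to each. Bromide stands apart.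

The drawn changes are these: C4-N5 forms, C4-C9 breaks and N5-Br7 breaks. C9-N5 rises to a double bond. Where do these bonds stand at the saddle point, and what is the sequence?

The bonds that break begin from a C4-C9 distance of 1.54 Å at the reactant end of the path and an N5-Br7 distance of 1.95 Å. The climb passes through a structure with C4-N5 at 2.06 Å and C4-C9 at 1.70 Å and N5-Br7 at 2.56 Å at the transition state, and its vibrations include a single imaginary frequency of 426i cm-1. The new bond ends with a C4-N5 distance of 1.43 Å at the product end of the path.

How far has each bond come? Here, by bond order is meant the Wiberg bond order in the IAO basis, by charge the IAO charge, at B3LYP-D3(BJ)/ma-def2-SVP (with p functions on hydrogen). C4-N5 stands at 25% of its change in bond order at the transition state, while C4-C9 stands at 37% of its change in bond order, and N5-Br7 stands at 65% of its change in bond order. As for the sequence, along the path N5-Br7 changes before C4-N5. That brings us to your question: along the path the bonds change in one stage, and the saddle point is central.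

How much charge has reached the leaving bromine by then? The calculation sets Br7 with a charge of -0.09 e at the reactant end of the path beside Br7 with a charge of -0.71 e at the transition state. For the nitrogen, the pair is N5 with a charge of -0.58 e at the reactant end of the path and N5 with a charge of -0.36 e at the transition state.

What does the event cost, and where does it finish? For the energies, what follows is electronic energy at PBE0-D3(BJ)/def2-TZVP on geometries from B3LYP-D3(BJ)/ma-def2-SVP (with p functions on hydrogen) in a conductor-like polarizable continuum model of water, with each barrier counted from the minimum at the reactant end of the path, wherever nothing else is named; the geometries were optimised in that medium too. The climb comes out as a 16.9 kcal/mol barrier in electronic energy above the minimum at the reactant end of the path at PBE0-D3(BJ)/def2-TZVP//B3LYP-D3(BJ)/ma-def2-SVP (with p functions on hydrogen) in a conductor-like polarizable continuum model of water. The step ends with a reaction energy of -38.1 kcal/mol in electronic energy between the minima at the two ends of the path at PBE0-D3(BJ)/def2-TZVP//B3LYP-D3(BJ)/ma-def2-SVP (with p functions on hydrogen) in a conductor-like polarizable continuum model of water.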